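The bonds to make in `[cH:1]1[cH:11][n:9][n:2][cH:8][n:4]1.C[C:3](C)=[CH:10]C=O>>C[C:3]1(C)[C@H:8]2[N:2]=[N:9][C@H:11]([CH:1]=[N:4]2)[C@@H:10]1C=O` are C11-C10 and C8-C3, and no bond breaks outright. Start with the triazine, `[cH:1]1[cH:11][n:9][n:2][cH:8][n:4]1`: a six-membered ring that runs C1, C11, N9, N2, C8, N4 and back to C1. Two of its three ring carbons, C8 and C11, stand opposite each other, with N9 and N2 on one side between them and C1 and N4 on the other. C8 sits between two nitrogens, and C11 has N9 on one side and C1 on the other. The partner, `C[C:3](C)=[CH:10]C=O`, is an aldehyde with a carbon-carbon double bond, C10-C3. C3 carries two methyl groups and no hydrogen; C10 carries one hydrogen and the formyl group.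

The drawing says which end goes where: C3 joins C8, and C10 joins C11. C10-C3 drops to a single bond in the same step. Inside the triazine ring the bonding is rearranged. N9-N2 rises to a double bond, and C1-N4 rises to a double bond. C11-N9, N2-C8, C1-C11 and C8-N4 each drop to a single bond.

The product, `C[C:3]1(C)[C@@H:8]2[N:4]=[CH:1][C@@H:11]([N:9]=[N:2]2)[C@@H:10]1C=O`, is a cage with C8 and C11 as its two bridgeheads, each carrying four single bonds. Three bridges of two atoms each join them: N2 and N9, N4 and C1, C3 and C10. The methyl groups stay on C3 and the formyl group stays on C10. No nitrogen leaves in this step, and the product as drawn has three stereocentres, C8, C11 and C10. At the saddle point between these structures, the formyl group is s-cis to the reacting C10-C3 double bond. What a chemist planning this step wants next is how high the barrier stands.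

Energies are electronic, at B3LYP-D3(BJ)/def2-SVP; the barrier is counted from the complex of the two partners; each number in a solvent rests on single points at the gas-phase geometries and is set against the gas phase; 0.5 kcal/mol or less counts as about the same. The calculation finds a barrier of 27.4 kcal/mol in the gas phase. For acetonitrile, the conductor-like model lowers the barrier by 1.1 kcal/mol; SMD lowers it by 0.6 kcal/mol. For toluene, the conductor-like model lowers the barrier by 0.5 kcal/mol; SMD raises it by 0.7 kcal/mol: the first counts as about the same as in the gas phase. Acetonitrile leaves the barrier 0.6 kcal/mol below where toluene leaves it, both in the conductor-like model. Charges are IAO charges. The labelled atoms are C1, C11, N9, N2, C8 and N4 of the triazine ring and C3 and C10 of the partner's double bond, and the bonds that change at them are the new C11-C10 and C8-C3, the ring bonds C11-N9, N2-C8, C1-C11, C8-N4, N9-N2 and C1-N4, and C10-C3. Signs aside, the labelled atoms bear 0.15 e less charge at the transition state than at the reactant end of the path. Of every 100 steps computed alike whose labelled atoms bear over 0.10 e less charge, signs aside, at the transition state, acetonitrile in the conductor-like model lowers the barrier in 31, leaves it about the same in 36 and raises it in 33: this step is one of the 31 with the lower barrier; in SMD acetonitrile lowers this step's barrier.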